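Let us take this case slowly, and you keep your eyes on the drawings. The three-atom partner is `C/[N+:2]([CH2-:1])=[CH:9]/C#N`. Read it atom by atom. C1 is a methylene end with a formal negative charge. N2 carries a methyl group and a formal positive charge. C9 carries one hydrogen and the cyano group. The two-atom partner is `CO[C:3](C)=[CH2:8]`. Here C8 is a plain methylene end, and C3 holds both a methyl group and a methoxy group. The product is `CO[C@@:3]1(C)[C@@H:9](C#N)[N:2](C)[CH2:1][CH2:8]1`, a saturated ring of five atoms in which the cyano carbon and the methoxy carbon are neighbours.

Which bonds have to change? C9-C3 forms, and C1-C8 forms. That closes the ring. C3-C8 drops to a single bond, and so does N2-C9. The calculated transition state has the endo shape. Endo and exo go by the alkene's methyl group here, and not by its ether group.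

Now the open questions. Where along the path does the transition state lie? Do the two new bonds change together or one after the other? How high is the barrier?

Two conventions are needed for what comes next. On the energies, the level is B3LYP-D3(BJ)/def2-SVP in the gas phase and the energies are given in electronic energy, unless something else is named; a barrier is counted from the complex of the two partners. On the bonds, the bond orders are of Wiberg's kind, in the IAO basis.

Walk from the reactant end. What do you look at near the top of the climb? Look at the two gaps between the partners, the one at the unsubstituted ends and the one between the substituted carbons. In the calculation, 26% into the stretch of the path in which the bonds change, the electronic energy at B3LYP-D3(BJ)/def2-SVP in the gas phase stands at 10.0 kcal/mol above the complex of the two partners; C9-C3 is 2.87 Å long (bond order 0.13), C1-C8 is 2.28 Å long (0.29).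

Where is the top itself? According to the computed path, the transition state lies at 30% of the stretch of the path in which the bonds change. Judge its character by the bonds and you find that judged by how far the bond changes have come, the transition state is early. How high is it? The climb comes out as a 10.4 kcal/mol barrier in electronic energy above the complex of the two partners at B3LYP-D3(BJ)/def2-SVP in the gas phase. On the same geometry, the second method gives a 13.1 kcal/mol barrier in electronic energy above the complex of the two partners at ωB97M-V/def2-TZVP//B3LYP-D3(BJ)/def2-SVP in the gas phase.

Next you go over to the product side. What is there to watch? Keep to the same two distances, and read their bond orders beside the energy. Close to the end of the stretch, 97% into the stretch of the path in which the bonds change, the electronic energy at B3LYP-D3(BJ)/def2-SVP in the gas phase stands at 30.9 kcal/mol below the complex of the two partners; C9-C3 is 1.82 Å long (bond order 0.78), C1-C8 is 1.55 Å long (0.99).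

One question is still open, the one on the sequence of the two new bonds. A useful marker for each bond is the place on the path at which its change stands at the midpoint. For the bond between the two methylene ends, C1-C8 is half changed at 37% of the stretch of the path in which the bonds change. For the bond between the cyano carbon and the methoxy carbon, C9-C3 is half changed at 62% of that stretch. Is there any pause between them, any resting place? As to the form of the profile, the path has a single stage. And as for the sequence, along the path C1-C8 changes before C9-C3.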